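Two bonds have to be made here, and you can read them off the labelled reaction: `CO[C:3]1=[CH:2]C[CH:9]=[CH:1]1.C1COC([CH:6]=[O:5])O1>>CO[C:3]1=[CH:1][C@H:9]2C[C@@H:2]1[C@H:6](C1OCCO1)[O:5]2`. C2-C6 forms, joining one end of the diene to the carbonyl carbon of the aldehyde, and C9-O5 forms, joining the other end of the diene to the carbonyl oxygen. What has to be broken? As drawn, no bond comes apart entirely; the change lies in the double bonds. C2-C3 drops to a single bond, C1-C9 drops to a single bond, and C6-O5 drops to a single bond, while C3-C1 rises to a double bond.

Now look at where that leaves the atoms. The five-membered ring of the diene carries a methoxy group on C3, and C6 brings along its own five-membered ring with two oxygens. In the product, C2 and C9 are bridgehead atoms, linked by the methylene carbon, by C6 and O5, and by C3 and C1.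

The step drawn here, read from left to right, is a hetero-Diels-Alder reaction of a diene with a heterodienophile.

At the saddle point the reacting atoms form a ring of six atoms, and the transition state is exo. That saddle point and the minima on both sides were optimised at B3LYP-D3(BJ)/def2-SVP, and each other level you meet today is a single point on those geometries. So what is open? How high is the barrier at the geometry's own level? What does each of the other levels give for this saddle point? And how far from the starting number does each value lie?

Before any number, note the convention: what follows is electronic energy at B3LYP-D3(BJ)/def2-SVP in the gas phase, with each barrier counted from the separated molecules, wherever nothing else is named. Where do we start? The calculation gives a barrier of 6.2 kcal/mol at B3LYP-D3(BJ)/def2-SVP in the gas phase, in electronic energy, above the separated molecules.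

What about the other levels? Take them by their names, one family after another, one basis set after another. You get a barrier of 11.3 kcal/mol at B3LYP-D3(BJ)/def2-TZVP//B3LYP-D3(BJ)/def2-SVP in the gas phase, in electronic energy, above the separated molecules. The next name on your list brings a barrier of 8.5 kcal/mol at ωB97X-D/def2-SVP//B3LYP-D3(BJ)/def2-SVP in the gas phase, in electronic energy, above the separated molecules. Its partner with the other basis set brings a barrier of 13.0 kcal/mol at ωB97X-D/def2-TZVP//B3LYP-D3(BJ)/def2-SVP in the gas phase, in electronic energy, above the separated molecules. Finally, the remaining level yields a barrier of 10.7 kcal/mol at M06-2X/6-311+G(d,p)//B3LYP-D3(BJ)/def2-SVP in the gas phase, in electronic energy, above the separated molecules.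

Now the reaction energies, in that same order. Where do the two sides of the step lie relative to each other? The geometry's own level assigns a reaction energy of -16.7 kcal/mol at B3LYP-D3(BJ)/def2-SVP in the gas phase, in electronic energy, between the separate, relaxed molecules of the two sides. Next on your list stands a reaction energy of -9.3 kcal/mol at B3LYP-D3(BJ)/def2-TZVP//B3LYP-D3(BJ)/def2-SVP in the gas phase, in electronic energy, between the separate, relaxed molecules of the two sides. Then comes a reaction energy of -21.7 kcal/mol at ωB97X-D/def2-SVP//B3LYP-D3(BJ)/def2-SVP in the gas phase, in electronic energy, between the separate, relaxed molecules of the two sides. After it you have a reaction energy of -15.0 kcal/mol at ωB97X-D/def2-TZVP//B3LYP-D3(BJ)/def2-SVP in the gas phase, in electronic energy, between the separate, relaxed molecules of the two sides. The list closes with a reaction energy of -18.0 kcal/mol at M06-2X/6-311+G(d,p)//B3LYP-D3(BJ)/def2-SVP in the gas phase, in electronic energy, between the separate, relaxed molecules of the two sides.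

Back to the barriers, then. How far does each one lie from the number you began with? With B3LYP-D3(BJ)/def2-SVP as the reference, B3LYP-D3(BJ)/def2-TZVP//B3LYP-D3(BJ)/def2-SVP gives a barrier, counted from the separated molecules, that is 5.1 kcal/mol higher, in electronic energy in the gas phase. For the next name, with B3LYP-D3(BJ)/def2-SVP as the reference, ωB97X-D/def2-SVP//B3LYP-D3(BJ)/def2-SVP gives a barrier, counted from the separated molecules, that is 2.3 kcal/mol higher, in electronic energy in the gas phase. With its partner, with B3LYP-D3(BJ)/def2-SVP as the reference, ωB97X-D/def2-TZVP//B3LYP-D3(BJ)/def2-SVP gives a barrier, counted from the separated molecules, that is 6.8 kcal/mol higher, in electronic energy in the gas phase. And to finish, with B3LYP-D3(BJ)/def2-SVP as the reference, M06-2X/6-311+G(d,p)//B3LYP-D3(BJ)/def2-SVP gives a barrier, counted from the separated molecules, that is 4.5 kcal/mol higher, in electronic energy in the gas phase.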